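The bonds to make and break are laid out in `CC(C)/[CH:2]=[S+:3]/[O-:1].CNC(=O)[CH:5]=[CH2:8]>>CNC(=O)[C@@H:5]1[C@H:2](C(C)C)[S:3][O:1][CH2:8]1`. The step drawn here, read from left to right, is a 1,3-dipolar cycloaddition of a sulfine (a thiocarbonyl oxide) to an alkene. Two new bonds have to be made: C2-C5 forms between the sulfine carbon and one alkene carbon, and O1-C8 forms between the sulfine oxygen and the other alkene carbon. In the same step, C2-S3 drops to a single bond and C5-C8 drops to a single bond.

The sulfine, `CC(C)/[CH:2]=[S+:3]/[O-:1]`, supplies a chain of three atoms: C2, S3 and O1. C2 carries one hydrogen and an isopropyl group, and it is double-bonded to S3. S3 has a formal positive charge, and O1, bonded to S3, has a formal negative charge. The alkene partner, `[CH2:8]=[CH:5]C(=O)NC`, is an acrylamide. C5 is the inner alkene carbon: it carries one hydrogen and the amide carbonyl carbon. The amide nitrogen carries one methyl group and one hydrogen. C8 is the terminal alkene carbon, a methylene end with two hydrogens. The isopropyl group and the amide group stand outside the bond changes as drawn. At the saddle point the reacting atoms form a ring of five atoms, and the transition state is endo, with the amide carbonyl group s-trans to the reacting double bond beside it.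

The product, `CNC(=O)[C@H:5]1[CH2:8][O:1][S:3][C@H:2]1C(C)C`, is a neutral molecule with a new five-membered ring, in which sulfur and oxygen are neighbours. C2 now bears the isopropyl group and C5 the amide group, and each of these two carbons is a stereocentre as drawn.

Counted from the separated molecules: electronic energies, gas phase, geometries from B3LYP-D3(BJ)/def2-SVP throughout. This step's barrier is 4.4 kcal/mol at B3LYP-D3(BJ)/def2-SVP and 13.9 kcal/mol at B3LYP-D3(BJ)/def2-TZVP: it moves by +9.5 kcal/mol. That move has a median of +9.3 kcal/mol in its class (423 steps computed alike) and runs from +7.8 kcal/mol to +11.0 kcal/mol in eight of ten: this step lies inside that span. The barrier at B3LYP-D3(BJ)/def2-SVP with the class's median added came within 1.7 kcal/mol of the barrier at B3LYP-D3(BJ)/def2-TZVP in eight of ten or more of these steps: allow for as much on a next step of the class. This step's own sum, 13.7 kcal/mol, misses its barrier at B3LYP-D3(BJ)/def2-TZVP by 0.2 kcal/mol: within the allowance.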